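Which bonds change in the step `O=[C:3]1[CH2:2][C@@H:9](c2ccccc2Cl)[O:8]1>>O=[C:3]=[CH2:2].Clc1ccccc1[CH:9]=[O:8]`, and what does each side of it hold?

C9 carries one hydrogen and an ortho-chlorophenyl group and is a stereocentre as drawn; its ring neighbours are the methylene carbon C2 and the ring oxygen O8, while C3 stands between C2 and O8 and bears the carbonyl oxygen outside the ring. As drawn, from left to right, this step is a [2+2] cycloreversion of a beta-lactone to a ketene and a carbonyl compound.

The reactant `O=[C:3]1[CH2:2][C@@H:9](c2ccccc2Cl)[O:8]1` is one molecule with a four-membered ring of three carbons and one oxygen. The product side holds two molecules: ketene `[CH2:2]=[C:3]=O`, which contains C2 and C3, and ortho-chlorobenzaldehyde `[O:8]=[CH:9]c1ccccc1Cl`, which contains C9 and O8. C2-C9 breaks and O8-C3 breaks. No bond joins a pair of atoms that stood apart in the reactant. C2-C3 rises to a double bond, and C9-O8 rises to a double bond. In ketene, C3 carries two double bonds, one to C2 and one to the carbonyl oxygen, and C2 is a terminal methylene. In the aldehyde, C9 has three neighbours and is no longer a stereocentre.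

By reaction energy is meant the difference between the separate, relaxed molecules of the two sides; the geometries come from B3LYP-D3(BJ)/def2-SVP and stay the same at both levels; the comparison is of electronic energies in the gas phase. At B3LYP-D3(BJ)/def2-SVP this step's reaction energy is 29.3 kcal/mol; at ωB97M-V/def2-TZVP it is 31.0 kcal/mol: the reaction energy shifts by +1.7 kcal/mol. Among the 167 steps counted for this class, shifts run from 0.0 kcal/mol to +1.8 kcal/mol in eight cases of ten, with a median of +1.3 kcal/mol; among those counted, this step lies inside that span. With a further step of this class in hand, its reaction energy at B3LYP-D3(BJ)/def2-SVP plus 1.3 kcal/mol stands for the one at ωB97M-V/def2-TZVP, with a margin of 1.3 kcal/mol, as far as that span reaches from the median; it is the shift's spread that the margin measures: how near either level comes to the true value is another matter. For this step the rule yields 29.3 kcal/mol plus 1.3 kcal/mol, that is 30.6 kcal/mol, where ωB97M-V/def2-TZVP gives 31.0 kcal/mol; the difference, 0.4 kcal/mol, is inside the margin.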